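Look at what sits on the reacting atoms in this reaction: `C[C:2](=O)[O:3]/[C:4](C)=[CH:8]\[C:9](C1OCCO1)=[O:7]>>C[C:2](=O)[O:7]/[C:9](C1OCCO1)=[CH:8]\[C:4](C)=[O:3]`. On the left, C4 carries a methyl group and the oxygen O3, and O3 carries an acetyl group whose carbonyl carbon is C2. C4 is double-bonded to C8, and C8 bears one hydrogen and is singly bonded to C9. What is on C9? You find a carbonyl oxygen, O7, and a dioxolane ring. That ring has five members, two oxygens and three carbons, and no bond in it changes. As drawn, O3 and C9 stand on the same side of the double bond C8-C4, and you can walk from O3 through C4, C8 and C9 to O7 along a chain of five atoms.

Now look at the right-hand side. Where has the acetyl group gone? It stands on O7. So O7-C2 is the new bond and O3-C2 breaks: one bond forms and one breaks, both at C2. And the chain between the two oxygens? C4-O3 rises to a double bond, which makes C4 a ketone carbon bearing the methyl group. C8-C4 drops to a single bond, C9-C8 rises to a double bond, and O7-C9 drops to a single bond. C9 keeps the dioxolane ring and now carries the acetate oxygen, while C8 keeps its hydrogen. As drawn, O7 and C4 stand on the same side of the double bond C9-C8. You again have an acetylated oxygen on a carbon-carbon double bond with a carbonyl group at the far end of the chain, and the methyl group and the ring have traded roles. What does it cost to carry the acetyl group across?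

Each number in a solvent rests on single points at the gas-phase geometries, in electronic energy at B3LYP-D3(BJ)/def2-SVP, and is set against the gas phase; the barrier is counted from the minimum at the reactant end of the path; up to 0.5 kcal/mol counts as about the same. The calculation gives the shift from O3 to O7 a barrier of 12.9 kcal/mol in the gas phase. For acetonitrile, the conductor-like model raises the barrier by 0.3 kcal/mol; SMD lowers it by 0.2 kcal/mol: both count as about the same as in the gas phase. For toluene, the conductor-like model raises the barrier by 0.2 kcal/mol; SMD lowers it by 0.4 kcal/mol: both count as about the same as in the gas phase. Acetonitrile and toluene leave the barrier about where the other does, 0.1 kcal/mol apart, both in the conductor-like model. The charges are IAO charges. The labelled atoms are C2, the carbonyl carbon of the acetyl group, the oxygens O3 and O7, and the chain carbons C4, C8 and C9, and the bonds that change at them are O7-C2, which forms, O3-C2, which breaks, C9-C8 and C4-O3, which rise to double bonds, and O7-C9 and C8-C4, which drop to single bonds. The labelled atoms bear 0.12 e more charge, whatever its sign, at the transition state than at the reactant end of the path. Take 100 steps computed alike whose labelled atoms bear over 0.10 e more charge, signs aside, at the transition state: acetonitrile in the conductor-like model lowers the barrier in 64 of them, leaves it about the same in 21 and raises it in 15; this step is among the 21 with about the same barrier; in SMD acetonitrile leaves this step's barrier about the same.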